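`CC(=O)O/[CH:8]=[CH:6]\[CH:3]=[CH2:2].N#C/[CH:1]=[CH:5]/Cl`

Student: How close can one get to this ring closure from the drawn structures alone, and what does the calculation say about each guess?

Tutor: Let us take it in that order. The forecaster thought at once of a cycloaddition in which a four-carbon chain closes onto a two-carbon alkene. It reasoned that the acetoxy oxygen on C8 should push electron density through the chain toward the remote end, C2. It reasoned likewise that the cyano group on C1 should leave the neighbouring carbon, C5, as the electron-poor end of the alkene. The forecaster concluded that the richest end would pair with the poorest end, so that C2-C5 should be the tighter contact and C8-C1 the looser one at the saddle point. On the energy, the forecaster argued that the acetoxy group on C8 and the chlorine on C5 should make the approach costlier. It also expected the pairing of a giving and a taking partner to bring the cost down again, so that the barrier should come out middling. For the look of the saddle point, the forecaster guessed a central position along the way from reactants to product.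

Now the molecules by name: partner A is `[CH2:2]=[CH:3]/[CH:6]=[CH:8]\OC(C)=O`, which bears C2, C3, C6 and C8, and partner B is `N#C/[CH:1]=[CH:5]/Cl`, which bears C1 and C5. As drawn, C2-C5 forms and C8-C1 forms, and the product holds a six-membered ring with its double bond between C3 and C6.

Start with the geometry of the exo saddle point, where the reacting atoms form a ring of six. The optimised structure has a C2-C5 distance of 1.97 Å at the transition state. On that contact, the forecast of 2.18 Å for C2-C5 came out 0.21 Å too long. The other new bond comes next, with a C8-C1 distance of 2.68 Å. The forecast of 2.56 Å for C8-C1 came out 0.12 Å too short, which counts as a hit. The vibration that carries the system over the top is a single imaginary frequency of 565i cm-1, and of the stretching of the two forming bonds in the imaginary mode, C2-C5 makes up 88%.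

Then comes the question of how far the bonding has come. A word on definitions: charges are IAO charges and bond orders are Wiberg bond orders in the IAO basis, at B3LYP-D3(BJ)/def2-SVP. With these, C2-C5 has covered 52% of the way to its product bond order at the transition state, while C8-C1 has covered 22% of the way to its product bond order. Put into one figure, on average the two forming bonds stand at 37% of their change in bond order. Regarding the place of the saddle point on the path, the blind forecast that the transition state would be central does not hold: this is an early transition state. Electrons have moved between the two molecules as well: partner A has given up 0.21 e of charge at the transition state.

What remains is the height of the climb. The convention is this: barriers are counted from the separated molecules; unless something else is named they are given in electronic energy, in the gas phase, at ωB97M-V/def2-TZVP//B3LYP-D3(BJ)/def2-SVP. The product side lies at a reaction energy of -48.4 kcal/mol in electronic energy between the separate, relaxed molecules of the two sides at ωB97M-V/def2-TZVP//B3LYP-D3(BJ)/def2-SVP in the gas phase. For the climb itself the calculation finds a 22.3 kcal/mol barrier in electronic energy above the separated molecules at ωB97M-V/def2-TZVP//B3LYP-D3(BJ)/def2-SVP in the gas phase. Here the blind forecast of 21.0 kcal/mol for the barrier in electronic energy above the separated molecules at ωB97M-V/def2-TZVP//B3LYP-D3(BJ)/def2-SVP in the gas phase came out 1.3 kcal/mol too low, which counts as a hit.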